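`CC(=O)[CH:1]=[N+:9]=[N-:3].C[C:4](C1CC1)=[CH2:6]`

C1-C4 forms and N3-C6 forms, and these are the two new bonds of this reaction; C1-N9 drops to a single bond and C4-C6 drops to a single bond, and no bond breaks outright. N9 and N3 are joined by a double bond in the structures drawn on both sides of the arrow.

The three-atom unit comes from diazoacetone, `CC(=O)[CH:1]=[N+:9]=[N-:3]`. Its chain runs from C1 through N9 to N3. C1 carries one hydrogen and an acetyl group, N9 bears the formal positive charge, and N3, at the open end of the chain, bears the formal negative charge.

The partner is `C[C:4](C1CC1)=[CH2:6]`, a hydrocarbon whose double bond joins C4 and C6. C6 is an unsubstituted methylene end. C4 carries a methyl group and a cyclopropyl group, and neither of these groups is attached to C6.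

The pairing of the ends is thus fixed by the drawing: the acetyl-bearing carbon of the one molecule meets the disubstituted carbon of the other, while the terminal nitrogen meets the methylene end. At the transition state the five reacting atoms C1, N9, N3, C6 and C4 form a ring, and the carbonyl of the acetyl group is turned s-trans to the C1-N9 bond.

The product `CC(=O)[C@H:1]1[N:9]=[N:3][CH2:6][C@@:4]1(C)C1CC1` holds a five-membered ring of three carbons and two nitrogens, and it carries no formal charges. Going round this ring, one passes C1, N9, N3, C6 and C4, and C4 closes back onto C1.

The acetyl group and its hydrogen remain on C1, which now stands next to N9 and C4. The methyl and cyclopropyl groups remain on C4, which has no hydrogen and stands next to C1 and C6. The cyclopropyl ring is drawn intact in the product. C6 is a ring methylene next to N3. C1 and C4 are the two stereocentres of the product as drawn.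

55 reactions that we have computed ourselves make up a card of this reaction's class: each, as drawn, a 1,3-dipolar cycloaddition of a diazo compound to an alkene, each with a path that joins its two ends; all of them are computed here along the path that bonds the substituted carbon of the alkene to the carbon end of the dipole, pair a diazo compound with a 1,1-disubstituted alkene, and vary in the group on the diazo carbon and in the second group on the carbon that bears a methyl group. Energies are electronic energies at ωB97M-V/def2-TZVP//B3LYP-D3(BJ)/def2-SVP in the gas phase; a barrier counts from the separated molecules. The card's barriers have a median of 18.8 kcal/mol; eight of ten lie between 13.5 kcal/mol and 24.3 kcal/mol. How far such an estimate carries, the members show: left out in turn and given the median of the others, they are missed by 3.3 kcal/mol on the mean; for 47% of them the estimate lies within two kcal/mol. Left out in its turn, this reaction is given 18.7 kcal/mol. The calculation gives a barrier of 20.5 kcal/mol. That lies inside the span of the card's middle eight tenths. The estimate came out 1.8 kcal/mol too low, a miss smaller than the card's mean error of 3.3 kcal/mol. At the saddle point, C1-C4: between 2.23 Å and 2.31 Å in eight of ten of the card's reactions, 2.27 Å by the card's estimate, 2.28 Å in the calculation; N3-C6: between 2.04 Å and 2.27 Å in eight of ten of the card's reactions, 2.13 Å by the card's estimate, 2.12 Å in the calculation. As judged by how far its bonds have changed, the saddle point is early.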